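The forecaster's first look fell on this drawing: `C[SiH:3](C)[CH2:1][C:5](c1ccc(Cl)cc1)=[O:7]>>C[SiH:3](C)[O:7][C:5](c1ccc(Cl)cc1)=[CH2:1]`. The forecaster reasoned that nothing charged would form in the gas phase.

I read the drawing before I go on. On the left Si3 sits on C1 and carries two methyl groups and a hydrogen. C1 is joined to C5, and C5 carries O7 and the chlorophenyl ring. On the right Si3 sits on O7. So Si3-O7 forms and Si3-C1 breaks. C5-O7 drops to a single bond and C1-C5 rises to a double bond. The step drawn here, read from left to right, is a 1,3-shift of a silyl group from carbon to oxygen.

Back to the forecast. The forecaster reasoned that silicon would have to stay bound to C1 and O7 at once in a cyclic arrangement. The forecaster thought that silicon would tolerate this expanded coordination well. The oxygen lone pair should attack silicon before the old bond to carbon is gone. That should put the barrier beneath what a comparable all-carbon shift would need. The forecaster argued that the small groups on silicon would leave it accessible, and that the hydrogen above all would lower the barrier. The forecaster assumed that the chlorophenyl ring would help through conjugation with the new double bond. From these points the forecaster judged how high the barrier would be.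

Next, the shape of the saddle point. The forecaster reasoned that the new bond to oxygen would be much stronger than the old bond to carbon. The forecaster thought that the cyclic arrangement would force both partial bonds to be well developed. The forecaster concluded that the transition state would be central. For the lengths, the forecaster expected Si3-C1 to be stretched beyond its normal value and Si3-O7 to be still longer than in the product.

That is all I carry forward. Now I open the calculation. It locates a saddle point with a single imaginary frequency of 422i cm-1. Of the stretching of the two forming and breaking bonds in the imaginary mode, Si3-C1 makes up 70%.

I take the breaking bond now. The path runs from Si3-C1 at 1.91 Å at the reactant end of the path to Si3-C1 at 2.25 Å at the transition state. The forecast of 2.25 Å for Si3-C1 was exactly right, which counts as a hit.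

Now the oxygen side. The path closes with Si3-O7 at 1.70 Å at the product end of the path. The optimised saddle point has Si3-O7 at 1.96 Å at the transition state. The forecast of 1.95 Å for Si3-O7 was 0.01 Å too short, which counts as a hit.

How far has each bond come? The bond orders are of Wiberg's kind, in the IAO basis and the charges are IAO charges, at B3LYP-D3(BJ)/def2-SVP. The saddle point carries a bond order of 0.43 for Si3-O7 at the transition state and a bond order of 0.40 for Si3-C1. Beside them stand a bond order of 1.32 for C1-C5 and a bond order of 1.36 for C5-O7. Si3-O7 has made 56% of its change in bond order, and Si3-C1 has made 54% of its change in bond order. Si3-O7 and Si3-C1 are about equally far along at the transition state. Along the path the bonds change in one stage. The blind forecast that the transition state would be central holds: this is a central transition state.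

I check the atoms as well. The computed charges include O7 with a charge of -0.42 e at the reactant end of the path and O7 with a charge of -0.50 e at the transition state. Silicon appears as Si3 with a charge of 0.97 e at the reactant end of the path and Si3 with a charge of 1.05 e at the transition state.

Now the energy. What follows is electronic energy at ωB97M-V/def2-TZVP on geometries from B3LYP-D3(BJ)/def2-SVP in the gas phase wherever nothing else is named, with each barrier counted from the reactant at its lowest located minimum. The step comes with a reaction energy in electronic energy between the separate, relaxed molecules of the two sides at ωB97M-V/def2-TZVP//B3LYP-D3(BJ)/def2-SVP in the gas phase that comes to -8.4 kcal/mol.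

Solvent next. Going from the gas phase to a conductor-like polarizable continuum model of acetonitrile at B3LYP-D3(BJ)/def2-SVP, in electronic energy, raises the barrier, counted from the reactant at its lowest located minimum, by 1.1 kcal/mol. Going from the gas phase to a conductor-like polarizable continuum model of toluene at B3LYP-D3(BJ)/def2-SVP, in electronic energy, moves the barrier, counted from the reactant at its lowest located minimum, by 0.6 kcal/mol, which counts as about the same.

I finish with the height of the barrier. The barrier in electronic energy above the reactant at its lowest located minimum in the gas phase, always with the saddle point and the minima on both sides as optimised at B3LYP-D3(BJ)/def2-SVP, comes to 32.4 kcal/mol at B3LYP-D3(BJ)/def2-SVP, 31.0 kcal/mol at B3LYP/6-31G(d), 33.1 kcal/mol at M06-2X/6-311+G(d,p), 31.3 kcal/mol at M06-2X/6-31G(d) and 29.2 kcal/mol at ωB97M-V/def2-TZVP. The blind forecast of 28.0 kcal/mol for the barrier in electronic energy above the reactant at its lowest located minimum at ωB97M-V/def2-TZVP//B3LYP-D3(BJ)/def2-SVP in the gas phase was 1.2 kcal/mol too low, which counts as a hit.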